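The bonds to be made and broken can be read from `CO[C@@:4]1(C)[CH2:3][C:1](=O)[CH2:6]1>>CO[C:4](C)=[CH2:6].O=[C:1]=[CH2:3]`. C3-C4 and C6-C1 break. C3-C1 rises to a double bond, and C4-C6 rises to a double bond. As drawn, from left to right, this step is a [2+2] cycloreversion of a cyclobutanone to a ketene and an alkene. The ring of the reactant `CO[C:4]1(C)[CH2:3][C:1](=O)[CH2:6]1` holds four carbon atoms. C4 bears a methoxy group and a methyl group, C1 bears the carbonyl oxygen, and C3 and C6 are methylene carbons, each lying between C1 and C4. C3-C4 joins a methylene carbon to the substituted carbon, and C6-C1 joins a methylene carbon to the carbonyl carbon. Do these two bonds stretch alike on the way to the saddle point, or does one give way ahead of the other?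

The calculation starts from C3-C4 at 1.57 Å at the reactant end of the path and C6-C1 at 1.53 Å. The saddle point shows 2.66 Å for C3-C4 and 1.66 Å for C6-C1 at the transition state. Bond orders are Wiberg bond orders in the IAO basis and charges are IAO charges, at B3LYP-D3(BJ)/def2-SVP. How much of each breaking bond remains in this structure? The optimised geometry retains C3-C4 with a bond order of 0.22 at the transition state and C6-C1 with a bond order of 0.73. C3-C4 stands at 77% of its change in bond order, and C6-C1 stands at 24% of its change in bond order. C3-C4 is further along than C6-C1 at the transition state. What of the two bonds that end up double? The same geometry carries C3-C1 with a bond order of 1.44 at the transition state and C4-C6 with a bond order of 1.16. Where does this structure lie between reactant and product? The saddle point is central, and the calculation assigns it a synchronicity of 0.48 at the transition state.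

Does charge shift at the two ends of C3-C4? The methylene end has C3 with a charge of -0.34 e at the reactant end of the path and C3 with a charge of -0.46 e at the transition state. The end bearing the methoxy group has C4 with a charge of 0.24 e at the reactant end of the path and C4 with a charge of 0.33 e at the transition state.

How high is the climb to this saddle point, and where does the step end? The level is PBE0-D3(BJ)/def2-TZVP//B3LYP-D3(BJ)/def2-SVP in the gas phase, the energies are given in free energy (harmonic, 1 atm) and a barrier is counted from the reactant at its lowest located minimum, unless something else is named. The climb comes out as a 35.7 kcal/mol barrier in free energy (harmonic, 1 atm) above the reactant at its lowest located minimum at PBE0-D3(BJ)/def2-TZVP//B3LYP-D3(BJ)/def2-SVP in the gas phase. The step closes with a reaction energy of 7.8 kcal/mol in free energy (harmonic, 1 atm) between the separate, relaxed molecules of the two sides at PBE0-D3(BJ)/def2-TZVP//B3LYP-D3(BJ)/def2-SVP in the gas phase.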